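Which way round does this azide add across the alkene, and how high is the barrier each way?

Start with the two molecules as drawn. In `C=C[N:7]=[N+:5]=[N-:9]` a vinyl group sits on N7, N5 is the central nitrogen and N9 is the bare terminal atom. In `CO/[CH:8]=[CH:4]/C` a double bond joins C8, which carries the methoxy group, to C4, which carries the methyl group. Two ends on each partner give two ways of joining them. One path is drawn as `C=C[N:7]=[N+:5]=[N-:9].CO/[CH:8]=[CH:4]/C>>C=C[N:7]1[N:5]=[N:9][C@@H:8](OC)[C@@H:4]1C`: N7-C4 and N9-C8 form, and the methoxy-bearing carbon lands at the terminal nitrogen. The other is drawn as `C=C[N:7]=[N+:5]=[N-:9].CO/[CH:8]=[CH:4]/C>>C=C[N:7]1[N:5]=[N:9][C@@H:4](C)[C@@H:8]1OC`: N7-C8 and N9-C4 form, and the methoxy-bearing carbon lands at the substituted nitrogen. Both paths have this in common: C4-C8 drops to a single bond, N7-N5 drops to a single bond, and the reacting atoms form a ring of five atoms at the transition state.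

Before any numbers, here is what a forecaster expected from the structures alone. The forecaster reasoned that the oxygen lone pair would push electron density onto C4 and leave C8 as the positive end of the alkene. It expected N9 to be the electrophilic end of the azide and N7 the nucleophilic end. The forecaster argued that C4 should therefore pair with N9 and C8 with N7, and that the oxygen would stabilize the positive charge left on C8. The forecaster reasoned that the reverse pairing would fight the polarization of both partners. The forecaster expected that the methoxy-bearing carbon at substituted nitrogen path would have the lower barrier, and that the mismatch would cost a gap of definite size.

Energies are given in electronic energy at ωB97M-V/def2-TZVP//B3LYP-D3(BJ)/def2-SVP in the gas phase and a barrier is counted from the separated molecules, unless something else is named. The blind forecast that the methoxy-bearing carbon at substituted nitrogen path would have the lower barrier holds: the barrier in electronic energy above the separated molecules at ωB97M-V/def2-TZVP//B3LYP-D3(BJ)/def2-SVP in the gas phase on the methoxy-bearing carbon at terminal nitrogen path, 23.7 kcal/mol, is higher than that on the methoxy-bearing carbon at substituted nitrogen path, 20.3 kcal/mol. On the size of the separation, the blind forecast of 4.0 kcal/mol for the gap by which the methoxy-bearing carbon at substituted nitrogen path would lie below the other, both barriers taken in electronic energy above the separated molecules at ωB97M-V/def2-TZVP//B3LYP-D3(BJ)/def2-SVP in the gas phase, came out 0.6 kcal/mol too large, which counts as a hit.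

The methoxy-bearing carbon at substituted nitrogen path is favoured over the methoxy-bearing carbon at terminal nitrogen path, of the paths computed, and the barrier in electronic energy above the separated molecules at ωB97M-V/def2-TZVP//B3LYP-D3(BJ)/def2-SVP in the gas phase of the methoxy-bearing carbon at substituted nitrogen path lies 3.4 kcal/mol below that of the methoxy-bearing carbon at terminal nitrogen path.

Now the two products. The reaction energy in electronic energy between the separate, relaxed molecules of the two sides at ωB97M-V/def2-TZVP//B3LYP-D3(BJ)/def2-SVP in the gas phase on the methoxy-bearing carbon at terminal nitrogen path, -33.2 kcal/mol, and that on the methoxy-bearing carbon at substituted nitrogen path, -33.6 kcal/mol, are about the same.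

Inside the transition states the questions concern bond orders and charges, and charges are IAO charges and bond orders are Wiberg bond orders in the IAO basis, at B3LYP-D3(BJ)/def2-SVP. To begin with, the transition state is early in both paths. Take the bonds on one path: N7-C4 has covered 33% of the way to its product bond order at the transition state of the methoxy-bearing carbon at terminal nitrogen path, and N9-C8 has covered 35% of the way to its product bond order. N9-C8 and N7-C4 are about equally far along at the transition state of the methoxy-bearing carbon at terminal nitrogen path. Turning to the other path, N7-C8 has covered 25% of the way to its product bond order at the transition state of the methoxy-bearing carbon at substituted nitrogen path, and N9-C4 has covered 42% of the way to its product bond order. N9-C4 is further along than N7-C8 at the transition state of the methoxy-bearing carbon at substituted nitrogen path.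

Next, the charges. The two alkene carbons carry -0.11 e on C4 at the transition state of the methoxy-bearing carbon at terminal nitrogen path and 0.05 e on C8. Their partners on the other path show 0.12 e on C8 at the transition state of the methoxy-bearing carbon at substituted nitrogen path and -0.18 e on C4. At the terminal nitrogen, the charge on N9 at the transition state of the methoxy-bearing carbon at terminal nitrogen path, -0.20 e, and that at the transition state of the methoxy-bearing carbon at substituted nitrogen path, -0.18 e, are about the same. At the substituted nitrogen, the charge on N7 at the transition state of the methoxy-bearing carbon at terminal nitrogen path, -0.18 e, is more positive than that at the transition state of the methoxy-bearing carbon at substituted nitrogen path, -0.23 e.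

Does the charge on N7 go along with the barrier in this pair?

In this pair the lower barrier in electronic energy above the separated molecules at ωB97M-V/def2-TZVP//B3LYP-D3(BJ)/def2-SVP in the gas phase goes with the more negative charge on N7 at the transition state.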